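`O=C1CC[N+:5](=[CH2:1])[N-:3]1.O=C(C(F)(F)F)[CH:8]=[CH2:4]>>O=C1CC[N:5]2[CH2:1][CH2:4][C@H:8](C(=O)C(F)(F)F)[N:3]12`

`O=C1CC[N+:5](=[CH2:1])[N-:3]1.C[CH:8]=[CH2:4]>>C[C@@H:8]1[N:3]2C(=O)CC[N:5]2[CH2:1][CH2:4]1`

One class holds both reactions shown: taken from left to right as drawn, either one is a 1,3-dipolar cycloaddition of an azomethine imine to an alkene.

Same in both members: one molecule on the left-hand side is the azomethine imine `O=C1CC[N+:5](=[CH2:1])[N-:3]1`. It is a five-membered ring with a carbonyl group and two adjacent nitrogens. N5 carries the formal plus charge and a double bond out to the methylene end C1. N3 carries the formal minus charge and is bonded to the carbonyl carbon. The other molecule on the left is an alkene with C4 as its methylene end and C8 as the carbon that bears the group: `O=C(C(F)(F)F)[CH:8]=[CH2:4]` in the trifluoroacetyl member, `C[CH:8]=[CH2:4]` in the methyl member.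

Each right-hand side is a single molecule: `O=C1CC[N:5]2[CH2:1][CH2:4][C@H:8](C(=O)C(F)(F)F)[N:3]12` for the trifluoroacetyl member, `C[C@@H:8]1[N:3]2C(=O)CC[N:5]2[CH2:1][CH2:4]1` for the methyl member. It has two five-membered rings sharing the nitrogen-nitrogen bond.

New on the right, in both: the bonds C1-C4 and N3-C8. No bond is gone outright: C1-N5 drops to a single bond, and C4-C8 drops to a single bond. The formal charges on N5 and N3 are gone as well.

The one changed group is the one on C8: trifluoroacetyl in one member, methyl in the other. On the left it sits directly on C8, an alkene carbon. On the right it sits directly on C8 again, now a ring carbon bonded to N3 and C4. In the trifluoroacetyl group, the carbonyl carbon is the atom bonded to C8, and the three fluorines are on the next carbon along.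

Neither the kind of energy nor the medium changes: each number is an electronic reaction energy in the gas phase; either member's reaction energy is a difference between the separate, relaxed molecules of the two sides: right-hand side less left-hand side; which member has the lower, that is the more negative, reaction energy is said only for differences above 1.0 kcal/mol; the structures of reactants and products were optimised once, at B3LYP-D3(BJ)/def2-SVP, and both levels use them.

The reaction energies at B3LYP-D3(BJ)/def2-SVP are -41.3 kcal/mol (the trifluoroacetyl member) and -44.6 kcal/mol (the methyl member), so that the methyl member lies 3.3 kcal/mol lower.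

At ωB97M-V/def2-TZVP the reaction energy of the trifluoroacetyl member is -43.7 kcal/mol and that of the methyl member -46.7 kcal/mol: the methyl member is lower in reaction energy by 3.0 kcal/mol.

The methyl member's reaction energy less the trifluoroacetyl member's equals the energy of an exchange on paper, in which the methyl member's reaction runs forwards and the trifluoroacetyl member's backwards.

The trifluoroacetyl member's reaction energy shifts by -2.4 kcal/mol between B3LYP-D3(BJ)/def2-SVP and ωB97M-V/def2-TZVP; the methyl member's shifts by -2.1 kcal/mol; the difference was -3.3 kcal/mol and becomes -3.0 kcal/mol: a change of 0.3 kcal/mol.

Within the class (288 counted pairs from 303 reactions), the median shift of a reaction energy is 2.0 kcal/mol in size, the median change of a difference 0.5 kcal/mol; eight in ten differences change by 1.0 kcal/mol or less; a lower member can be named at B3LYP-D3(BJ)/def2-SVP in 200 pairs: at ωB97M-V/def2-TZVP the same member is lower in 180, the other in none, and the call is too close in 20; this pair was itself counted for the class.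

Given a further pair from this class, carry the difference at B3LYP-D3(BJ)/def2-SVP over unchanged; eight times out of ten the difference at ωB97M-V/def2-TZVP lies within 1.0 kcal/mol of that; in 180 of the 200 ranked pairs the lower member stays the same; a difference changes by 0.5 kcal/mol in the median, a reaction energy on its own shifts by 2.0 kcal/mol: at least twice as much; the accuracy of either level is not what these counts test.

This pair: a change of 0.3 kcal/mol in the difference, within the 1.0 kcal/mol that covers eight pairs in ten; and the methyl member keeps the lower reaction energy from B3LYP-D3(BJ)/def2-SVP to ωB97M-V/def2-TZVP.

How often such an estimate holds was counted on some computed cases of the class; for further cases it may hold less often.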